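Question: for the step `C[C:4](C)([CH2:3]O)[CH2:7][CH:6]=O>>C[C:4](C)=[CH2:7].O=[CH:6][CH2:3]O`, how high is the barrier, how long are the two breaking bonds at the saddle point, and where does the saddle point lie between the two sides?

The forecaster pictured a four-centre exchange among carbon atoms with no hydrogen taking part. It reasoned that such a cyclic exchange would find no orbital match to ease it, so the barrier should be very high and close to what a homolytic cleavage would cost. The forecaster thought that the two methyl groups would give some support to the carbon left as the alkene terminus, and it thought that the aldehyde oxygen would make its carbon open to attack. The forecaster judged that a migrating primary alkyl carbon would be a poor nucleophile, and it expected no direct help from the hydroxyl group. The forecaster argued that trading two single bonds for one single bond and one pi bond would leave the products above the reactant. From this it expected a late transition state, and it expected both breaking bonds to be stretched to much the same length.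

The drawn structures give the frame. The reactant is `C[C:4](C)([CH2:3]O)[CH2:7][CH:6]=O`, and the products are `C[C:4](C)=[CH2:7]` and `O=[CH:6][CH2:3]O`. Between the reactant and the products C3-C6 forms, C4-C3 breaks, C7-C6 breaks, and C4-C7 rises to a double bond. The four labelled carbon atoms make up a ring of four atoms at the transition state.

The geometry comes next. The calculation gives 1.97 Å for C3-C6 and 2.54 Å for C4-C3 and 1.62 Å for C7-C6 at the transition state. Set side by side, C7-C6 at the transition state, 1.62 Å, is shorter than C4-C3, 2.54 Å.

How far has each bond come? Here the bond orders are of Wiberg's kind, in the IAO basis and the charges are IAO charges, at B3LYP-D3(BJ)/def2-SVP on the data set's geometries. By that count C4-C3 has made 83% of its change in bond order at the transition state, C3-C6 has made 56% of its change in bond order, and C7-C6 has made 23% of its change in bond order. The calculation also gives a C4-C7 bond order of 1.14. Over the set, the three forming and breaking bonds have made 54% of their change in bond order on average, and the calculation gives a synchronicity of 0.71 at the transition state.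

Now the energies. As to convention, barriers are counted from the reactant as the data set optimised it on its own; unless something else is named they are given in electronic energy, in the gas phase, at B3LYP-D3/TZVP. The energies are the RGD1 data set's own, at B3LYP-D3/TZVP; the set assigned the saddle point to this reaction with a trained classifier and reports no path followed from it at a DFT level; bond orders and charges are ours, at B3LYP-D3(BJ)/def2-SVP on the data set's geometries. The calculation gives a barrier of 73.6 kcal/mol in electronic energy at B3LYP-D3/TZVP in the gas phase (above the reactant as the data set optimised it on its own). For the balance of the two sides it gives a reaction energy of 20.0 kcal/mol in electronic energy at B3LYP-D3/TZVP in the gas phase (between the molecules of the two sides, each as the data set optimised it on its own). For the back reaction it gives a reverse barrier of 53.6 kcal/mol in electronic energy at B3LYP-D3/TZVP in the gas phase (above the separate products, each as the data set optimised it on its own).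

The verdicts come item by item. On the height: the blind forecast of 78.0 kcal/mol for the barrier in electronic energy at B3LYP-D3/TZVP in the gas phase (above the reactant as the data set optimised it on its own) came out 4.4 kcal/mol too high. On the bond at the quaternary carbon: the blind forecast of 2.15 Å for C4-C3 at the transition state came out 0.39 Å too short. On the bond at the aldehyde carbon: the forecast of 2.20 Å for C7-C6 came out 0.58 Å too long. On the place of the saddle point: the blind forecast that the transition state would be late does not hold: the transition state is central.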